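Question: for the fragmentation `C=[C:6]([O:5][CH:7]=O)[C:9](=C)C>>C=[C:9](C)[CH:7]=O.C=[C:6]=[O:5]`, how high is the barrier, and how far does that number differ from one level of theory to another?

Answer: C9-C7 is the one new bond, C6-C9 and C7-O5 are the two bonds that break, and C6-O5 rises to a double bond. In the reactant, C6 carries a methylene end, O5 and C9. C9 carries another methylene end and a methyl group, and O5 links C6 to the formyl carbon C7. The formyl group therefore has to pass from O5 to C9. Two molecules leave the path: `C=[C:9](C)[CH:7]=O`, which holds C9 and C7, and `C=[C:6]=[O:5]`, which holds C6 and O5. At the saddle point the reacting atoms C6, O5, C7 and C9 form a ring of four atoms.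

The saddle point and the minima on both sides were optimised at B3LYP-D3(BJ)/def2-SVP, and every other level here is a single point on those geometries. What is open can be put as questions. How high is the barrier at the geometry's own level? What reaction energy goes with it? What do the other levels give for these two numbers, and how large is each shift in the barrier?

What follows is electronic energy at B3LYP-D3(BJ)/def2-SVP in the gas phase wherever nothing else is named, with each barrier counted from the minimum at the reactant end of the path. The calculation finds a barrier in electronic energy above the minimum at the reactant end of the path at B3LYP-D3(BJ)/def2-SVP in the gas phase that comes to 76.2 kcal/mol. The step carries a 19.0 kcal/mol reaction energy in electronic energy between the minima at the two ends of the path at B3LYP-D3(BJ)/def2-SVP in the gas phase.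

With the basis set kept, a single point yields a barrier in electronic energy above the minimum at the reactant end of the path at B3LYP/def2-SVP//B3LYP-D3(BJ)/def2-SVP in the gas phase that comes to 77.3 kcal/mol. Beside it stands an 18.4 kcal/mol reaction energy in electronic energy between the minima at the two ends of the path at B3LYP/def2-SVP//B3LYP-D3(BJ)/def2-SVP in the gas phase. How large is the shift in the barrier? Set against B3LYP-D3(BJ)/def2-SVP, B3LYP/def2-SVP//B3LYP-D3(BJ)/def2-SVP raises the barrier, counted from the minimum at the reactant end of the path, by 1.1 kcal/mol, both in electronic energy in the gas phase.

On the same structures, the last single point, with another functional and another basis set, gives a barrier in electronic energy above the minimum at the reactant end of the path at ωB97M-V/def2-TZVP//B3LYP-D3(BJ)/def2-SVP in the gas phase that comes to 80.5 kcal/mol. The same single point carries an 18.1 kcal/mol reaction energy in electronic energy between the minima at the two ends of the path at ωB97M-V/def2-TZVP//B3LYP-D3(BJ)/def2-SVP in the gas phase. And the shift in the barrier here? Set against B3LYP-D3(BJ)/def2-SVP, ωB97M-V/def2-TZVP//B3LYP-D3(BJ)/def2-SVP raises the barrier, counted from the minimum at the reactant end of the path, by 4.3 kcal/mol, both in electronic energy in the gas phase.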